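The bonds to break in `CCO[C@]1(C)C[C@@H:9]2[CH:3]=[CH:8][C@H:1]1[N:6]=[N:4]2>>CCO[C@]1(C)C[CH:9]=[CH:3][CH:8]=[CH:1]1.[N:4]#[N:6]` are C9-N4 and N6-C1. The step drawn here, read from left to right, is a retro-Diels-Alder loss of dinitrogen from the bicyclic adduct of an azine and an alkene. The reactant is a bicycle whose bridgehead carbons, C1 and C9, are linked by three bridges of two atoms each. One bridge is N4-N6, drawn as a double bond, with N6 on C1 and N4 on C9. Another is the carbon-carbon double bond C3-C8, with C8 on C1 and C3 on C9. The remaining bridge is a saturated two-carbon link: a methylene group on C9 and, on C1, a quaternary carbon that carries an ethoxy group and a methyl group. Each bridgehead bears one hydrogen, and both bridgeheads and the quaternary carbon are stereocentres as drawn. Two molecules come out. One is dinitrogen, in which N4-N6 rises to a triple bond. The other is a six-membered carbon ring with two double bonds: C9-C3 and C1-C8 each rise to a double bond, C8-C3 drops to a single bond, and C1 and C9 are now alkene carbons with one hydrogen each. Both barriers are electronic energies in the gas phase, counted from the reactant at its lowest located minimum, on geometries from B3LYP-D3(BJ)/def2-SVP. The barrier of this step: 7.2 kcal/mol at B3LYP-D3(BJ)/def2-SVP; 10.6 kcal/mol at ωB97M-V/def2-TZVP; the move, +3.4 kcal/mol. Its class, 376 steps computed alike, has a median of +3.3 kcal/mol for that change, with eight of ten from +2.8 kcal/mol to +3.8 kcal/mol: this step lies inside that span. For a next step computed alike expect the barrier at ωB97M-V/def2-TZVP within 0.5 kcal/mol of its barrier at B3LYP-D3(BJ)/def2-SVP plus the class's median: eight of ten or more of the counted steps lay inside. This step's own barriers, 7.2 kcal/mol at B3LYP-D3(BJ)/def2-SVP and 10.6 kcal/mol at ωB97M-V/def2-TZVP, differ by 3.4 kcal/mol; with the median added the sum reads 10.5 kcal/mol and misses by 0.1 kcal/mol: within the allowance. This step is not among the 376 steps counted.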